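I start at the reactant end of the path, with the ring still closed. The step is `CCO[C@H:8]1[CH2:2][C:7](c2ccccc2)=[N:4]1>>CCO/[CH:8]=[N:4]\[C:7](c1ccccc1)=[CH2:2]`. I read the left side first. It holds a four-membered ring. Walking around that ring I meet C8, C2, C7 and N4, and then C8 again. C8 carries the ethoxy group and one hydrogen. C2 is a methylene carbon. C7 carries the phenyl group. N4 is double-bonded to C7 and single-bonded to C8.

Now the right side. The four-membered ring is gone. I see an open chain of four atoms: C8, N4, C7, C2. C8 still carries the ethoxy group and its hydrogen. C7 still carries the phenyl group. C2 now stands as a methylene end. I compare the two sides bond by bond and commit to the list. C2-C8 breaks. C2-C7 rises to a double bond. N4-C8 rises to a double bond. C7-N4 drops to a single bond. That makes four bonds that change, and one of them breaks. The other three join atoms that stay joined.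

The step drawn here, read from left to right, is a four-electron ring opening of a 1-azetine.

I fix my terms before I walk the path. Here barriers are counted from the minimum at the reactant end of the path; unless something else is named they are given in electronic energy, in the gas phase, at B3LYP-D3(BJ)/def2-SVP. Also, by bond order is meant the Wiberg bond order in the IAO basis.

The bond to look at is C2-C8. In the calculation, 22% into the stretch of the path in which the bonds change, the electronic energy at B3LYP-D3(BJ)/def2-SVP in the gas phase stands at 24.8 kcal/mol above the minimum at the reactant end of the path; C2-C8 is 1.91 Å long (bond order 0.81).

Where does the transition state lie? The transition state comes at 54% of the stretch of the path in which the bonds change. The climb to it comes out as a barrier of 35.4 kcal/mol in electronic energy above the minimum at the reactant end of the path at B3LYP-D3(BJ)/def2-SVP in the gas phase. Beside it stands a barrier of 39.4 kcal/mol in electronic energy above the minimum at the reactant end of the path at ωB97M-V/def2-TZVP//B3LYP-D3(BJ)/def2-SVP in the gas phase.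

How far have the bond changes come at that saddle point? Judged by how far the bond changes have come, the transition state is central.

At what point does C2-C8 reach the middle of its change? C2-C8 reaches half of its change at 53% of the stretch of the path in which the bonds change.

Do the four bonds change together, or one after the other? Along the path the bonds change in one stage.

I turn to C2-C8 once more, past the transition state. On the computed path, 95% into the stretch of the path in which the bonds change, the electronic energy at B3LYP-D3(BJ)/def2-SVP in the gas phase stands at 19.9 kcal/mol above the minimum at the reactant end of the path; C2-C8 is 2.45 Å long (bond order 0.12). At 95% of that stretch the path is not yet at its end: the energy there lies 30.7 kcal/mol above the minimum at the product end of the path. The calculation gives a -10.8 kcal/mol reaction energy in electronic energy between the minima at the two ends of the path at B3LYP-D3(BJ)/def2-SVP in the gas phase.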